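`C(C(Nc1[c:1](nc(-c2c(Cl)cc(Cl)cc2)c(n1)CC)[Cl:6])CC)C.CCC[NH2:3]`

The bonds to watch are C1-N3 and C1-Cl6, in the reaction as drawn: `C(C(Nc1[c:1](nc(-c2c(Cl)cc(Cl)cc2)c(n1)CC)[Cl:6])CC)C.CCC[NH2:3]>>C(C[NH2+:3][c:1]1c(nc(CC)c(n1)-c1ccc(cc1Cl)Cl)NC(CC)CC)C.[Cl-:6]`. C1-N3 is the new bond, and C1-Cl6 is lost. In kind, the step is an attack of a neutral amine at a heteroaryl carbon that carries chlorine. On the left, the substrate is a six-membered ring with two ring nitrogens. C1 carries Cl6 and stands next to the ring carbon that carries an amino group, and the propylamine brings N3 with its two hydrogens. On the right, N3 keeps both hydrogens and carries a positive charge, and Cl6 appears as chloride. Nothing is charged on the left, so the step as drawn creates a positive and a negative charge.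

How high is the saddle point between these two sides? How does that number change with the kind of energy, and with the zero of the count?

To have one convention, counting starts at the separate molecules, in gas-phase electronic energy, if nothing else is said. The geometries and energies stem from OrbMol v2 (a neural network potential). The saddle point of this step has a barrier of 22.9 kcal/mol in electronic energy above the separated molecules. The path was traced from one starting conformer.

Now comes the move from bare electronic energy to free energy. The treatment of low modes after Grimme gives each vibration an entropy between that of a harmonic oscillator and that of a free rotor, the softer the vibration the closer to the rotor, while zero-point energy and enthalpy stay harmonic. With that treatment the saddle point has a barrier of 37.4 kcal/mol in free energy (298 K, 1 atm, Grimme's treatment of low modes) above the isolated molecules. Free energy instead of electronic energy lifts the barrier counted from the isolated molecules by 14.5 kcal/mol.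

Then there is the zero. A chemist can also count from the two partners held together as a minimum of their own. That count gives a barrier of 31.5 kcal/mol in electronic energy above the two partners' complex. From the complex of both partners the electronic barrier is 8.6 kcal/mol higher than from the separate molecules. The free-energy figure of that count is a barrier of 31.8 kcal/mol in free energy above the complex of both partners.

The step has a reaction energy that comes to -12.6 kcal/mol in electronic energy from the first minimum to the last, the products lying together as an ion pair (from the complex, not from the separated molecules). The potential approximates ωB97M-V/def2-TZVPD. To match DFT on similar steps, the energy of the saddle point was lowered by three tenths of a kcal/mol.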